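A: The step as drawn: `c1ccc2occ(/[CH:7]=[CH:2]/C(/C=C/c3nccn3CCCC)=O)c(c2c1)=O.C[S-:8]>>c1c([C@@H:7]([S:8]C)/[CH:2]=C([O-])\C=C\c2nccn2CCCC)c(c2c(cccc2)o1)=O`. The forecaster thought of a soft sulfur anion attacking the alkene carbon C7 remote from the carbonyl.

B: What is drawn on the other side?

A: The drawing shows a conjugate addition of a thiolate to an unsaturated carbonyl compound. In the product C7-S8 is a new bond, C2-C7 becomes a single bond, the bond from C2 to the carbonyl carbon becomes double and that carbon's bond to oxygen becomes single. The oxygen on the carbon next to C2 carries the negative charge.

B: And the height of the barrier, judged from the structures?

A: The forecaster reasoned that a bare thiolate in the gas phase was a high-energy nucleophile. It expected the charge to be much better spread in the enolate. It therefore expected the step to be clearly exothermic or close to it, and it thought that should ease the barrier. It also reasoned that the chromone ring on C7 would pull density from the alkene and make C7 more electrophilic.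

B: What would push the other way?

A: The forecaster pictured the anion well stabilized against the electron-poor pi system, and it expected that contact to be partly given up at the attack geometry. Sulfur would also have to begin breaking the conjugation of the alkene with both carbonyl-bearing groups.

B: And the forming bond?

A: The forecaster inferred an early transition state from an exothermic step. It expected C7-S8 to stand much longer than a finished carbon-sulfur single bond, since it judged sulfur large and far-reaching in its bonding.

B: Now the calculation.

A: The origin of both geometries and energies is a neural network potential named OrbMol v2. The potential mimics ωB97M-V with def2-TZVPD. A small network taught on related steps at the potential's target DFT level corrected both geometries and energies. Counting starts at the complex of both partners, with gas-phase electronic energy.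

B: How do the two sides compare in energy?

A: The calculation assigns the step a -0.2 kcal/mol reaction energy from the first minimum to the last.

B: And the climb?

A: The step carries a barrier that comes to 2.4 kcal/mol. The blind forecast of 5.0 kcal/mol for the barrier came out 2.6 kcal/mol too high. For the bonds, bond orders (Wiberg) and charges were taken from GFN2-xTB. The start is one located arrangement of the partners, in one conformer, which need not be the lowest.

B: How far have C7-S8 and C2-C7 come at the transition state?

A: The optimised saddle point has C7-S8 with a bond order of 0.38 in the transition state and C2-C7 with a bond order of 1.43.

B: And the distances?

A: The product side shows a C7-S8 length of 1.92 Å at the end of the path. The saddle point has a C7-S8 length of 2.35 Å. The guess of 2.45 Å for C7-S8 lay 0.10 Å too long. One barrier of the step, forward or back, is near the error of the method. The saddle point lies below the separated partners.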